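`C/[N+:2]([CH2-:9])=[CH:6]/[C:4](C)=O.C/[CH:1]=[CH:3]/OC(F)(F)F`

As drawn, this pair shares one alkene partner, `C/[CH:1]=[CH:3]/OC(F)(F)F`, in which C3 carries the trifluoromethyl ether oxygen and C1 carries a methyl group. The dipole partner has a methylene end at C9, a methyl group on N2, and at C6 the group that varies: acetyl in `[CH2-]/[N+](C)=C\C(C)=O` and vinyl in `C=C/C=[N+](\[CH2-])C`. The acetyl reaction is drawn as `C/[N+:2]([CH2-:9])=[CH:6]/[C:4](C)=O.C/[CH:1]=[CH:3]/OC(F)(F)F>>C[N:2]1[CH2:9][C@H:1](C)[C@@H:3](OC(F)(F)F)[C@@H:6]1[C:4](C)=O`. In either member C6-C3 and C9-C1 form, and the alkene bond C3-C1 and the dipole bond N2-C6 each drop to a single bond. Each product holds a ring of five atoms. The varied group therefore stands directly on an atom that gains a bond, and the alkene partner stays the same throughout.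

The forecaster reasoned that negative charge would gather at C6 as the bonds form, and that an acetyl group would pass it on to its carbonyl oxygen. It expected the same group to bring down the accepting orbital of the dipole. A vinyl group should do much less, with no heteroatom to hold the charge. The forecaster thought that the acetyl group would also ease the free dipole more, and it judged that the effect at the transition state should outweigh this. The forecaster concluded that the acetyl member would have the lower barrier, and it guessed the size of the gap.

Energies are given in electronic energy at ωB97M-V/def2-TZVP//B3LYP-D3(BJ)/def2-SVP in the gas phase and a barrier is counted from the separated molecules, unless something else is named. On the ordering of the pair, the blind forecast that the acetyl member would have the lower barrier does not hold: the barrier in electronic energy above the separated molecules at ωB97M-V/def2-TZVP//B3LYP-D3(BJ)/def2-SVP in the gas phase for the vinyl member, 1.0 kcal/mol, is lower than that for the acetyl member, 5.0 kcal/mol. The blind forecast of 2.0 kcal/mol for the gap by which the acetyl member would lie below the other, both barriers taken in electronic energy above the separated molecules at ωB97M-V/def2-TZVP//B3LYP-D3(BJ)/def2-SVP in the gas phase, came out 6.0 kcal/mol too large. Read from the vinyl member to the acetyl member, the barrier in electronic energy above the separated molecules at ωB97M-V/def2-TZVP//B3LYP-D3(BJ)/def2-SVP in the gas phase of the acetyl member lies 4.0 kcal/mol above that of the vinyl member.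

The two saddle points can now be set side by side. Both transition states are exo, and in that of the acetyl member the carbonyl group is turned s-cis to the reacting N2-C6 double bond beside it. Endo and exo go by the alkene's methyl group here, and not by its ether group. By bond order is meant the Wiberg bond order in the IAO basis, at B3LYP-D3(BJ)/def2-SVP. The varied group stands on C6, and the bond to ask about at that atom is C6-C3. The two members are about the same in the mean share of their change in bond order that the two forming bonds have made and the share of its change in bond order that C6-C3 has made, all at the transition state. The other forming bond, C9-C1, belongs to the methylene end of the dipole. At that end, the share of its change in bond order that C9-C1 has made at the transition state of the acetyl member, 38%, is larger than that at the transition state of the vinyl member, 30%. On how evenly the two forming bonds change, the synchronicity at the transition state of the vinyl member, 0.90, is larger than that at the transition state of the acetyl member, 0.78. As for the place of the saddle point on the path, the transition state is early in both members.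

Each step ends at its ring product, and there the reaction energy in electronic energy between the separate, relaxed molecules of the two sides at ωB97M-V/def2-TZVP//B3LYP-D3(BJ)/def2-SVP in the gas phase for the vinyl member, -69.7 kcal/mol, is lower than that for the acetyl member, -56.6 kcal/mol. One further pair of barriers closes the comparison: the barrier in electronic energy above the separated molecules at B3LYP-D3(BJ)/def2-SVP in the gas phase for the vinyl member, -1.3 kcal/mol, and that for the acetyl member, -0.3 kcal/mol, are about the same.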